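I start with what sits on the reacting atoms in `C[C@H:7](C(F)(F)F)/[CH:9]=[CH:2]\[CH:8]=[CH2:4]`. C7 carries a methyl group, a trifluoromethyl group and H7. C4 is the methylene end of the diene. Between them run C9, C2 and C8.

What must change? H7-C7 breaks. H7-C4 forms. C7-C9 rises to a double bond and C9-C2 drops to a single bond. C2-C8 rises to a double bond and C8-C4 drops to a single bond. I land at `C/[C:7](C(F)(F)F)=[CH:9]\[CH:2]=[CH:8]/[CH3:4]`.

How high is the climb? The forecaster reasoned that the parent shift is costly because one bond to hydrogen must largely go before the new one is made. It expected the methyl group on C7 to steady the developing radical-like character there. It mistakenly thought that the trifluoromethyl group weakens the bond to H7 (such a group tends, if anything, to strengthen a neighbouring C-H bond towards homolysis), so it expected the barrier to come out under the parent value. For the reaction energy, the forecaster argued that the product's double bonds carry more substituents, which should favour the product. It expected the trifluoromethyl group on an alkene carbon and the retained cis geometry to take some of that back.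

Now I need an energy, and a convention: barriers are counted from the reactant at its lowest located minimum; unless something else is named they are given in electronic energy, in the gas phase, at ωB97M-V/def2-TZVP//B3LYP-D3(BJ)/def2-SVP. For this saddle point I get a 40.4 kcal/mol barrier in electronic energy above the reactant at its lowest located minimum at ωB97M-V/def2-TZVP//B3LYP-D3(BJ)/def2-SVP in the gas phase. On the height: the blind forecast of 33.0 kcal/mol for the barrier in electronic energy above the reactant at its lowest located minimum at ωB97M-V/def2-TZVP//B3LYP-D3(BJ)/def2-SVP in the gas phase came out 7.4 kcal/mol too low. The two sides are separated by a -1.7 kcal/mol reaction energy in electronic energy between the separate, relaxed molecules of the two sides at ωB97M-V/def2-TZVP//B3LYP-D3(BJ)/def2-SVP in the gas phase. The blind forecast of -3.0 kcal/mol for the reaction energy in electronic energy between the separate, relaxed molecules of the two sides at ωB97M-V/def2-TZVP//B3LYP-D3(BJ)/def2-SVP in the gas phase came out 1.3 kcal/mol too low, which counts as a hit.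

I walk through the kinds of energy. Next comes a 37.3 kcal/mol barrier in electronic energy with zero-point energy above the reactant at its lowest located minimum at ωB97M-V/def2-TZVP//B3LYP-D3(BJ)/def2-SVP in the gas phase. Then a 36.6 kcal/mol barrier in enthalpy above the reactant at its lowest located minimum at ωB97M-V/def2-TZVP//B3LYP-D3(BJ)/def2-SVP in the gas phase. Then a 38.8 kcal/mol barrier in free energy (harmonic, 1 atm) above the reactant at its lowest located minimum at ωB97M-V/def2-TZVP//B3LYP-D3(BJ)/def2-SVP in the gas phase.

Soft vibrations need a word. After Grimme, each vibration's entropy is placed between that of a harmonic oscillator and that of a free rotor, closer to the rotor the softer the vibration, while zero-point energy and enthalpy stay harmonic. That treatment yields a 38.3 kcal/mol barrier in free energy (low modes after Grimme, 1 atm) above the reactant at its lowest located minimum at ωB97M-V/def2-TZVP//B3LYP-D3(BJ)/def2-SVP in the gas phase. The other standard state leaves me with a 38.3 kcal/mol barrier in free energy (low modes after Grimme, 1 M) above the reactant at its lowest located minimum at ωB97M-V/def2-TZVP//B3LYP-D3(BJ)/def2-SVP in the gas phase.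

Last, the level of theory: with the saddle point and the minima on both sides kept as optimised at B3LYP-D3(BJ)/def2-SVP, the barrier in electronic energy above the reactant at its lowest located minimum in the gas phase comes to 36.6 kcal/mol at B3LYP-D3(BJ)/def2-SVP, 34.5 kcal/mol at PBE0-D3(BJ)/def2-SVP, 38.1 kcal/mol at ωB97X-D/def2-SVP, 39.9 kcal/mol at ωB97X-D/def2-TZVP and 40.4 kcal/mol at ωB97M-V/def2-TZVP. Against the geometry's own level, going from B3LYP-D3(BJ)/def2-SVP to PBE0-D3(BJ)/def2-SVP//B3LYP-D3(BJ)/def2-SVP, in electronic energy in the gas phase, lowers the barrier, counted from the reactant at its lowest located minimum, by 2.1 kcal/mol. By contrast, going from B3LYP-D3(BJ)/def2-SVP to ωB97X-D/def2-SVP//B3LYP-D3(BJ)/def2-SVP, in electronic energy in the gas phase, raises the barrier, counted from the reactant at its lowest located minimum, by 1.6 kcal/mol. And going from B3LYP-D3(BJ)/def2-SVP to ωB97X-D/def2-TZVP//B3LYP-D3(BJ)/def2-SVP, in electronic energy in the gas phase, raises the barrier, counted from the reactant at its lowest located minimum, by 3.4 kcal/mol.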